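`N#C/[CH:1]=[CH:2]/[CH:3]=[CH2:5].C[C:4](c1ncco1)=[S:7]`

Notes to self: what does "the barrier" mean for this step? Start with the structures. The diene carries a cyano group on C1, and C2 and C3 link that end to the bare methylene end, C5. In the thioketone, C4 carries a methyl group and an oxazole ring, attached through the carbon between the ring nitrogen and oxygen, and S7 is doubly bonded to C4.

The reaction as drawn: `N#C/[CH:1]=[CH:2]/[CH:3]=[CH2:5].C[C:4](c1ncco1)=[S:7]>>C[C@@:4]1(c2ncco2)[C@@H:1](C#N)[CH:2]=[CH:3][CH2:5][S:7]1`

Two bonds form, C1-C4 and C5-S7, and they close a ring of six atoms that contains S7. C2-C3 rises to a double bond, while C1-C2, C3-C5 and C4-S7 each drop to a single bond. The step drawn here, read from left to right, is a hetero-Diels-Alder reaction of a diene with a thiocarbonyl compound.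

Open questions: how high is the saddle point, what happens to that figure as the kind of energy changes, and where does the count start?

Energies are given in electronic energy at ωB97M-V/def2-TZVP//B3LYP-D3(BJ)/def2-SVP in the gas phase and a barrier is counted from the separated molecules, unless something else is named. In the calculation, the step has a barrier of 9.1 kcal/mol above the separated molecules, in electronic energy at ωB97M-V/def2-TZVP//B3LYP-D3(BJ)/def2-SVP in the gas phase.

Zero-point energy is the first addition. With it, the computed step shows a barrier of 10.5 kcal/mol above the separated molecules, in electronic energy with zero-point energy at ωB97M-V/def2-TZVP//B3LYP-D3(BJ)/def2-SVP in the gas phase.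

The enthalpy of activation is the heat content of the transition state minus that of the starting molecules, with zero-point and thermal energy included. For this step the calculation yields a barrier of 9.8 kcal/mol above the separated molecules, in enthalpy at ωB97M-V/def2-TZVP//B3LYP-D3(BJ)/def2-SVP in the gas phase.

Next in line, the step has a barrier of 24.1 kcal/mol above the separated molecules, in free energy (harmonic, 1 atm) at ωB97M-V/def2-TZVP//B3LYP-D3(BJ)/def2-SVP in the gas phase. The barrier, counted from the separated molecules, rises by 15.0 kcal/mol when free energy (harmonic, 1 atm) takes the place of electronic energy at B3LYP-D3(BJ)/def2-SVP in the gas phase.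

Now the low modes get their own treatment. The step then shows a barrier of 24.7 kcal/mol above the separated molecules, in free energy (low modes after Grimme, 1 atm) at ωB97M-V/def2-TZVP//B3LYP-D3(BJ)/def2-SVP in the gas phase.

The standard state is the last switch. With the harmonic treatment, the step has a barrier of 22.2 kcal/mol above the separated molecules, in free energy (harmonic, 1 M) at ωB97M-V/def2-TZVP//B3LYP-D3(BJ)/def2-SVP in the gas phase. With the low modes treated as before, it has a barrier of 22.8 kcal/mol above the separated molecules, in free energy (low modes after Grimme, 1 M) at ωB97M-V/def2-TZVP//B3LYP-D3(BJ)/def2-SVP in the gas phase.

Up to here, every count began at the separated molecules. The two partners also form a complex, and that gives a second zero. How far apart do the two zeros lie? Counted from the complex of the two partners the barrier in electronic energy at B3LYP-D3(BJ)/def2-SVP in the gas phase is 5.0 kcal/mol higher than counted from the separated molecules. The depth of the complex is no sharp number here: in a double-zeta basis close partners borrow each other's basis functions, and that lowers both the complex and the transition state by a few kcal/mol against the separated molecules.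

Now for the barriers counted from that complex. The step has a barrier of 11.7 kcal/mol above the complex of the two partners, in electronic energy at ωB97M-V/def2-TZVP//B3LYP-D3(BJ)/def2-SVP in the gas phase. The free-energy counterpart is a barrier of 14.1 kcal/mol above the complex of the two partners, in free energy (low modes after Grimme, 1 atm) at ωB97M-V/def2-TZVP//B3LYP-D3(BJ)/def2-SVP in the gas phase.

Where does the step lead? The path shows a reaction energy that comes to -21.7 kcal/mol between the minima at the two ends of the path, in electronic energy at B3LYP-D3(BJ)/def2-SVP in the gas phase. The step has a reaction energy that comes to -30.5 kcal/mol between the minima at the two ends of the path, in electronic energy at ωB97M-V/def2-TZVP//B3LYP-D3(BJ)/def2-SVP in the gas phase.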